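I start with the drawing: `N#C/[CH:8]=[CH:2]/[CH:6]=[CH2:4].c1coc([C:7](c2ccco2)=[S:1])c1>>N#C[C@@H:8]1[CH:2]=[CH:6][CH2:4][C:7](c2ccco2)(c2ccco2)[S:1]1`. C8 carries the cyano group and one hydrogen. It sits at one end of a chain of four carbons, and C4, a methylene end, sits at the other. C2 and C6 lie between them, each with one hydrogen. On the other molecule, C7 carries two furan rings and a double bond to S1, and S1 has no other neighbour. Partner A is `[CH2:4]=[CH:6]/[CH:2]=[CH:8]/C#N`, which bears C2, C4, C6 and C8, and partner B is `[S:1]=[C:7](c1ccco1)c1ccco1`, which bears S1 and C7. The step drawn here, read from left to right, is a hetero-Diels-Alder reaction of a diene with a thiocarbonyl compound.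

Now the bonds. C4-C7 forms. C8-S1 forms. C7-S1 drops to a single bond. C4-C6 drops to a single bond, C2-C8 drops to a single bond, and C6-C2 rises to a double bond. The product is a six-membered ring with one sulfur atom in it, and both furan rings stay on one ring carbon.

That leaves me with questions. How long are the new bonds at the saddle point? Which one has come further? Which partner gives electrons? How high is the climb, what does bending each partner cost, and where does the step end?

I take the lengths. The optimised structure has 2.27 Å for C4-C7 and 2.27 Å for C8-S1 at the transition state. I set beside them C4-C7 at 1.54 Å at the product end of the path and C8-S1 at 1.85 Å.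

Next, how far has each bond come? The bond orders are of Wiberg's kind, in the IAO basis and the charges are IAO charges, at B3LYP-D3(BJ)/def2-SVP. I find C4-C7 with a bond order of 0.35 at the transition state and C8-S1 with a bond order of 0.52. C4-C7 stands at 35% of its change in bond order, and C8-S1 stands at 54% of its change in bond order. At the transition state, C4-C7 is less advanced than C8-S1. In the old chain I read C6-C2 with a bond order of 1.45 at the transition state, C4-C6 with a bond order of 1.44 and C2-C8 with a bond order of 1.31.

Where on the path does this point lie? On average the two forming bonds stand at 44% of their change in bond order. The transition state is central, and the path has a single stage.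

Now the electrons. I compare the two orbital gaps: the gap from the HOMO of partner A to the LUMO of partner B at B3LYP-D3(BJ)/def2-SVP, 4.4 eV, is larger than the gap from the HOMO of partner B to the LUMO of partner A at B3LYP-D3(BJ)/def2-SVP, 3.5 eV. Then I turn to the charge. Partner A has given up 0.04 e of charge at the transition state, and partner B has taken up 0.04 e of charge at the transition state.

Now the climb. Unless something else is named, barriers are counted from the separated molecules and given in electronic energy, in the gas phase, at ωB97M-V/def2-TZVP//B3LYP-D3(BJ)/def2-SVP. For this step the calculation gives a barrier of 15.2 kcal/mol in electronic energy above the separated molecules at ωB97M-V/def2-TZVP//B3LYP-D3(BJ)/def2-SVP in the gas phase.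

What does the bending cost? The electronic distortion energy of partner B at B3LYP-D3(BJ)/def2-SVP in the gas phase, 9.5 kcal/mol, is smaller than that of partner A, 23.3 kcal/mol. The 23.3 kcal/mol of electronic energy to distort partner A, the 9.5 kcal/mol of electronic energy to distort partner B and the electronic interaction energy of -20.7 kcal/mol between them add up to the barrier of 12.1 kcal/mol in electronic energy above the separated molecules at B3LYP-D3(BJ)/def2-SVP in the gas phase.

What happens once a continuum surrounds the molecules? I try two cases. At B3LYP-D3(BJ)/def2-SVP, in electronic energy, the SMD (solvation model based on density) continuum model of toluene in place of the gas phase raises the barrier, counted from the separated molecules, by 2.8 kcal/mol. At B3LYP-D3(BJ)/def2-SVP, in electronic energy, the SMD (solvation model based on density) continuum model of acetonitrile in place of the gas phase raises the barrier, counted from the separated molecules, by 3.8 kcal/mol.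

Where does the step end? I close the ring and arrive at a reaction energy that comes to -30.3 kcal/mol in electronic energy between the separate, relaxed molecules of the two sides at ωB97M-V/def2-TZVP//B3LYP-D3(BJ)/def2-SVP in the gas phase.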